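`C[Si](C)(C)[C:7](=[O:2])[CH:3]=[C:1]=[O:5].C[C:10](C(F)(F)F)=[O:4]`

The silicon of a trimethylsilyl group is bonded directly to C7 of `C[Si](C)(C)[C:7](=[O:2])[CH:3]=[C:1]=[O:5]`. C7 also carries the carbonyl oxygen O2 and is joined to C3, a carbon with one hydrogen. C3 leads on to C1, the ketene carbon, which holds O5 in a double bond. In `C[C:10](C(F)(F)F)=[O:4]` the carbonyl carbon C10 bears a methyl group and a trifluoromethyl group, and its oxygen is O4.

What do these two molecules become? The product side shows one molecule, `C[Si](C)(C)[C:7]1=[CH:3][C:1](=[O:5])[O:4][C@@:10](C)(C(F)(F)F)[O:2]1`.

The step drawn here, read from left to right, is a [4+2] cycloaddition of an alpha-oxoketene with a carbonyl compound to a 1,3-dioxin-4-one.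

Which bonds are new? Two bonds form, and each joins the two reactants. O2-C10 links the oxygen of the silicon-bearing carbonyl group to the carbon of the trifluoromethyl ketone. C1-O4 links the ketene carbon to the oxygen of that ketone. The ring of the product has six atoms.

Which bonds are gone? No link between two atoms is lost outright; the drawing changes bond orders. C10-O4 drops to a single bond, O2-C7 drops to a single bond and C3-C1 drops to a single bond, while C7-C3 rises to a double bond.

What stands at the reacting atoms on the product side? C10 now bears four different groups, the methyl group, the trifluoromethyl group, O2 and O4, and it is drawn with one definite configuration. C1 now has both O5 and O4 on it, an ester group within the ring.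

A reaction energy is the difference between the separate, relaxed molecules of the two sides; the energies are electronic, in the gas phase; the two levels differ in how the energy is computed, not in the structures: the geometries are those of B3LYP-D3(BJ)/def2-SVP. The reaction energy of this step is -29.9 kcal/mol at B3LYP/def2-SVP, -37.3 kcal/mol at B3LYP-D3(BJ)/def2-SVP: the reaction energy shifts by -7.4 kcal/mol. Within the class, over 473 counted steps, shifts run from -7.6 kcal/mol to -4.3 kcal/mol in eight cases of ten, with a median of -6.1 kcal/mol; this step, one of those counted, lies inside that span. For a further step in this class, the class's rule gives that step's reaction energy at B3LYP-D3(BJ)/def2-SVP as the one at B3LYP/def2-SVP less 6.1 kcal/mol, usually to within 1.8 kcal/mol (how far that span reaches from its median); what the margin covers is the shift's spread among the counted steps, not the error of either level. On this step: -29.9 kcal/mol less 6.1 kcal/mol gives -36.0 kcal/mol, where B3LYP-D3(BJ)/def2-SVP gives -37.3 kcal/mol, 1.3 kcal/mol away, inside the margin.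

How often such an estimate holds was counted on some computed cases of the class; for further cases it may hold less often.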